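Which groups sit on the reacting atoms of `C[C:4]1=[C:1](c2cccnc2)[O:2][C:9](=[O:8])[C:10]1=[O:3]`? The ring of this molecule has five atoms, four carbons and one oxygen. A methyl group sits on C4 and a pyridyl group on C1, the two ends of the ring's carbon-carbon double bond. C9 bears O8 as a carbonyl oxygen and is joined to the ring oxygen O2, while C10 bears O3 as a ketone oxygen and stands between C9 and C4.

What is the change as drawn? The step reads `C[C:4]1=[C:1](c2cccnc2)[O:2][C:9](=[O:8])[C:10]1=[O:3]>>C[C:4]([C:1](c1cccnc1)=[O:2])=[C:10]=[O:3].[C-:9]#[O+:8]`.

As drawn, from left to right, this step is a loss of carbon monoxide from a furan-2,3-dione to an alpha-oxoketene.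

What stands on the product side? There are two molecules: the open-chain `CC(=C=O)C(=O)c1cccnc1` and the two-atom `[C-:9]#[O+:8]`. The second consists of C9 and O8 alone, with a formal negative charge on C9 and a formal positive charge on O8. C9-O8 is drawn double in the reactant and triple here.

Which bonds are gone? Two bonds break, O2-C9 and C9-C10, and the ring is open.

Which bonds are new? No atom takes a new partner. O2-C1 rises to a double bond, which makes C1 a ketone carbon. C10-C4 rises to a double bond, which gives C10 double bonds to both C4 and O3. C4-C1 drops to a single bond.

By reaction energy is meant the difference between the separate, relaxed molecules of the two sides; all energies are electronic energies in the gas phase; both levels are run on one set of geometries, from B3LYP-D3(BJ)/def2-SVP.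

At B3LYP-D3(BJ)/def2-SVP this step's reaction energy is 24.7 kcal/mol; at ωB97M-V/def2-TZVP it is 16.3 kcal/mol; the shift is -8.4 kcal/mol.

Among the 350 steps counted for this class, the same change of level shifts the reaction energy by -8.0 kcal/mol in the median, by -8.7 kcal/mol to -6.3 kcal/mol in eight of ten; among those counted, this step lies inside that span.

As to a further step of the class, take 8.0 kcal/mol off its reaction energy at B3LYP-D3(BJ)/def2-SVP to estimate the one at ωB97M-V/def2-TZVP, with a margin of 1.7 kcal/mol, that span's farthest reach from its median; the margin tells how well the one level can stand in for the other in this class, not how accurate either is.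

On this step: 24.7 kcal/mol less 8.0 kcal/mol gives 16.7 kcal/mol; at ωB97M-V/def2-TZVP the calculation gives 16.3 kcal/mol, a gap of 0.4 kcal/mol, inside the margin.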